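Which bonds have to be made and broken in `Cc1ccc([C:4](=[O:2])[SiH3:7])cc1>>Cc1ccc([C:4][O:2][SiH3:7])cc1`, and what does each reacting atom bear in the product?

The new bond to make is Si7-O2, the bond to break is Si7-C4, and C4-O2 drops to a single bond. As drawn, from left to right, this step is a 1,2-shift of silicon from carbon to oxygen in an acylsilane.

The reactant is built on a benzene ring of six carbon atoms. Two of these ring carbons carry substituents, para to each other: one bears a methyl group and the other bears the acyl carbon C4, while the remaining four each bear a hydrogen atom. C4 has three neighbours: that ring carbon, O2 through a double bond, and Si7 through a single bond. O2 is a carbonyl oxygen, bonded to C4 alone. Si7 has four single bonds, one to C4 and three to hydrogen atoms. The three reacting atoms therefore form a chain with C4 in the middle, and in the reactant Si7 and O2 are both bonded to C4 and have no bond to each other. The ring, the methyl group, the bond from C4 to the ring and the three silicon-hydrogen bonds are drawn the same on both sides. Both sides are drawn neutral, with no formal charge on any atom. In the product, O2 bridges C4 and Si7 through two single bonds, C4 is left with two bonds, one to the ring carbon and one to O2, and Si7 bears O2 and its three hydrogen atoms.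

Counted from the reactant at its lowest located minimum; in this class one molecule passes through the saddle point; all at B3LYP-D3(BJ)/def2-SVP in the gas phase, the geometries and harmonic frequencies too. Added here is the change in zero-point energy, the energy that a molecule's vibrations keep even at absolute zero. 34.6 kcal/mol in electronic energy, 34.3 kcal/mol with zero-point energy: a correction of -0.3 kcal/mol. 81 reactions of the class are counted: their median correction is -0.7 kcal/mol, and four of five run from -1.1 kcal/mol to -0.4 kcal/mol. Taking 0.7 kcal/mol off the electronic barrier of each of these reactions gave the one with zero-point energy to within 0.4 kcal/mol in at least four cases in five: the margin to keep. 34.6 kcal/mol less 0.7 kcal/mol leaves 33.9 kcal/mol; computed: 34.3 kcal/mol; the gap, 0.4 kcal/mol, lies inside the margin.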